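The forecaster could see the two structures, the bonds that change and the question asked, and it could see no number of the calculation. The step as drawn is `Br[C:9]([CH:4]=[CH2:5])=[CH2:6].Fc1ccc([CH:3]=[O:7])cc1>>Fc1ccc([C@@H:3]2[CH2:6][C:9](Br)=[CH:4][CH2:5][O:7]2)cc1`. As drawn, from left to right, this step is a hetero-Diels-Alder reaction of a diene with a heterodienophile. Partner A is `[CH2:5]=[CH:4][C:9](=[CH2:6])Br`, which bears C4, C5, C6 and C9, and partner B is `[O:7]=[CH:3]c1ccc(F)cc1`, which bears C3 and O7. C6-C3 and C5-O7 are the two bonds that form, and C3-O7, C4-C5 and C6-C9 each drop to a single bond. The product ring has six atoms, with C9-C4 as its double bond and the bromine still on C9.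

How hard should this pair find the step? The forecaster reasoned that the bromine on C9 would slightly lower the donating ability of the diene. It expected the fluorinated ring to make the aldehyde a somewhat better acceptor. The forecaster judged a carbonyl to be a poor dienophile without acid, and it reasoned that forming a carbon-oxygen bond would be costly. It expected a barrier above that of an all-carbon case.

How long should the new bonds be at the saddle point? The forecaster expected two distinctly unequal bonds. C6 should be the more nucleophilic diene end and C3 the electrophilic carbon, so C6-C3 was expected to be the more advanced. The forecaster reasoned that the oxygen lone pairs would be reluctant to bond until charge had developed, and it expected C5-O7 to trail.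

Where on the path should the saddle point lie? The forecaster reasoned that both bonds would still be long there and that the reaction would be moderately exothermic. It concluded that the saddle point would sit near the middle.

What do the new bonds measure? The optimised structure has C6-C3 measuring 2.12 Å at the transition state. The forecast of 2.12 Å for C6-C3 was exactly right, which counts as a hit. On the carbon-oxygen side, the same structure has C5-O7 measuring 1.94 Å. The forecast of 2.30 Å for C5-O7 was 0.36 Å too long.

How far has each bond come at this point? By bond order is meant the Wiberg bond order in the IAO basis, by charge the IAO charge, at B3LYP-D3(BJ)/def2-SVP. The bond order of C6-C3 at the transition state, 0.43, and that of C5-O7, 0.41, are about the same. On average the two forming bonds stand at 43% of their change in bond order at the transition state. Within partner A the saddle point shows a C9-C4 bond order of 1.41, a C6-C9 bond order of 1.41 and a C4-C5 bond order of 1.42. The carbonyl of partner B has a C3-O7 bond order of 1.41. At the transition state, C6-C3 and C5-O7 are about equally far along. The blind forecast that the transition state would be central holds: the saddle point is central.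

What does reaching this point cost each partner? What follows is electronic energy at ωB97M-V/def2-TZVP on geometries from B3LYP-D3(BJ)/def2-SVP in the gas phase, with each barrier counted from the separated molecules, wherever nothing else is named. The path computed for this step runs through the exo saddle point. The electronic distortion energy of partner B at B3LYP-D3(BJ)/def2-SVP in the gas phase, 11.9 kcal/mol, is smaller than that of partner A, 27.8 kcal/mol. The contact between the two brings an electronic interaction energy of -18.1 kcal/mol between the two distorted partners at the transition state at B3LYP-D3(BJ)/def2-SVP in the gas phase.

How high is the barrier? Level after level on the same structures (the saddle point and the minima on both sides, from B3LYP-D3(BJ)/def2-SVP), the barrier in electronic energy above the separated molecules in the gas phase reads 21.5 kcal/mol at B3LYP-D3(BJ)/def2-SVP, 24.9 kcal/mol at B3LYP-D3(BJ)/def2-TZVP, 23.1 kcal/mol at M06-2X/6-31G(d), 26.5 kcal/mol at M06-2X/def2-TZVP and 26.8 kcal/mol at ωB97M-V/def2-TZVP. The blind forecast of 30.0 kcal/mol for the barrier in electronic energy above the separated molecules at ωB97M-V/def2-TZVP//B3LYP-D3(BJ)/def2-SVP in the gas phase was 3.2 kcal/mol too high.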